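Seeing `C=[CH:8][N:2]=[C:7]=N>>[H]/N=[CH:7]\[N:2]=[C:8]=C`, the eye goes straight to one atom, H8. The forecaster thought of an intramolecular hydrogen shift that would carry H8 across N2.

The drawing supports that reading. Both molecules are open chains of five heavy atoms in the same sequence: the methylene carbon, C8, N2, C7 and the terminal nitrogen. The chain keeps its connections, and only H8 changes its place among them. On the left of the arrow H8 stands on C8, and on the right it stands on C7. The number of hydrogens on C8 goes from one to none, and on C7 from none to one. C8 and C7 are both bonded to N2, so the hydrogen has to travel between two carbons in a one-three relation.

The bond C8-H8 breaks and the bond C7-H8 forms. C8-N2 gains double-bond character, and N2-C7 drops to a single bond. Thus one double bond moves along the chain. The double bond to the methylene carbon stays on C8, and the double bond to the terminal nitrogen stays on C7.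

Two questions can be put to these structures before any calculation: how costly the shift is, and where along the path its saddle point lies. The forecaster pictured a ring of four atoms: C8, N2, C7 and the bridging H8. It judged a suprafacial hydrogen shift through such a ring to be intrinsically costly. It reasoned that two carbons in a one-three relation would have to share the hydrogen in an awkward geometry. It also thought the orbital phase at the migrating hydrogen unfavourable. The nitrogen in the middle was thought to help slightly. C7 was thought to be a reasonable acceptor for the hydrogen. The forecaster concluded that this help would still leave the shift costly.

On the second question, the forecaster reasoned that trading the carbodiimide unit for a ketenimine should be mildly uphill. That should push the transition state a little toward the product side. The forecaster argued that four-membered hydrogen-transfer saddle points are inherently nearly symmetric in their two partial bonds. It concluded that this transition state would be central. It pictured H8 roughly equidistant from the two carbons. It expected lengths for C7-H8 and C8-H8 close to one another.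

The calculation can now speak to each of these items in turn, beginning with the energy. For the energies of this discussion, unless something else is named, an energy here is an electronic energy at ωB97M-V/def2-TZVP on geometries from B3LYP-D3(BJ)/def2-SVP in the gas phase, and a barrier is counted from the minimum at the reactant end of the path. For the climb itself, the barrier in electronic energy above the minimum at the reactant end of the path in the gas phase, always with the saddle point and the minima on both sides as optimised at B3LYP-D3(BJ)/def2-SVP, comes to 84.3 kcal/mol at B3LYP-D3(BJ)/def2-SVP, 83.5 kcal/mol at M06-2X/def2-TZVP and 82.2 kcal/mol at ωB97M-V/def2-TZVP. The blind forecast of 50.0 kcal/mol for the barrier in electronic energy above the minimum at the reactant end of the path at ωB97M-V/def2-TZVP//B3LYP-D3(BJ)/def2-SVP in the gas phase came out 32.2 kcal/mol too low.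

Geometry is the next subject, beginning with the bond that must break. On C8 the calculation has C8-H8 at 1.10 Å at the reactant end of the path, then C8-H8 at 1.46 Å at the transition state. The forecast of 1.40 Å for C8-H8 came out 0.06 Å too short, which counts as a hit.

The carbon that receives the hydrogen is taken up next. There the optimised structures show C7-H8 at 1.10 Å at the product end of the path and C7-H8 at 1.37 Å at the transition state. The forecast of 1.35 Å for C7-H8 came out 0.02 Å too short, which counts as a hit.

Bonding is the remaining subject, and it covers all four bonds of the ring. By bond order is meant the Wiberg bond order in the IAO basis, by charge the IAO charge, at B3LYP-D3(BJ)/def2-SVP. For the two bonds to the migrating hydrogen, the calculation assigns C8-H8 with a bond order of 0.37 at the transition state and C7-H8 with a bond order of 0.46. For the two bonds at the nitrogen, it gives C8-N2 with a bond order of 1.38 and N2-C7 with a bond order of 1.29. Expressed as progress, C8-H8 stands at 60% of its change in bond order, and C7-H8 stands at 50% of its change in bond order. Across the pair, the two forming and breaking bonds have made 55% of their change in bond order on average. Along the path the bonds change in one stage. As to position on the path, the blind forecast that the transition state would be central holds: the transition state is central.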